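Student: How high is the barrier of this cycloaddition, and what do the different levels of theory give for it?

Let us begin with the two molecules as they are drawn. The first is `[CH2:9]=[N+:4]=[N-:3]`: a methylene end, C9, is double-bonded to the central nitrogen N4, which bears a formal positive charge, and N4 is double-bonded to the terminal nitrogen N3, which bears the formal negative charge. The second is `CO/[CH:7]=[CH:6]/C`, an alkene whose two carbons carry unlike groups. C7 holds a methoxy group through its oxygen, and C6 holds a methyl group.

Now look at the product, `CO[C@@H:7]1[N:3]=[N:4][CH2:9][C@H:6]1C`. The methylene carbon has been joined to the methyl-bearing carbon, so C9-C6 forms. The terminal nitrogen has been joined to the methoxy-bearing carbon, so N3-C7 forms. In the drawing C6-C7 drops to a single bond, and C9-N4 drops to a single bond as well. The molecule that results contains a five-membered ring, and the formal charges of the first molecule are gone. At the saddle point the reacting atoms C9, N4, N3, C7 and C6 form a ring of five atoms.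

What remains open is the height of the climb. How much energy do the two separate molecules need to reach that saddle point? And what does each level make of the same structures? A word on conventions comes before any energy: the level is B3LYP-D3(BJ)/def2-SVP in the gas phase and the energies are given in electronic energy, unless something else is named; a barrier is counted from the separated molecules. All structures, the saddle point and the minima on both sides, were optimised there, and the other levels were applied to them as single points.

For the climb itself, the barrier in electronic energy above the separated molecules in the gas phase, always with the saddle point and the minima on both sides as optimised at B3LYP-D3(BJ)/def2-SVP, comes to 17.1 kcal/mol at B3LYP-D3(BJ)/def2-SVP, 15.3 kcal/mol at B3LYP-D3(BJ)/6-31G(d) and 19.2 kcal/mol at M06-2X/6-31G(d).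

The reaction energies deserve a look of their own. The geometry's own level yields a -31.5 kcal/mol reaction energy in electronic energy between the separate, relaxed molecules of the two sides at B3LYP-D3(BJ)/def2-SVP in the gas phase. Next comes a -35.8 kcal/mol reaction energy in electronic energy between the separate, relaxed molecules of the two sides at B3LYP-D3(BJ)/6-31G(d)//B3LYP-D3(BJ)/def2-SVP in the gas phase. The third value is a -40.9 kcal/mol reaction energy in electronic energy between the separate, relaxed molecules of the two sides at M06-2X/6-31G(d)//B3LYP-D3(BJ)/def2-SVP in the gas phase.

Finally the shifts of the barrier against the geometry's own level, in the same order of levels. Going from B3LYP-D3(BJ)/def2-SVP to B3LYP-D3(BJ)/6-31G(d)//B3LYP-D3(BJ)/def2-SVP, in electronic energy in the gas phase, lowers the barrier, counted from the separated molecules, by 1.8 kcal/mol. Going from B3LYP-D3(BJ)/def2-SVP to M06-2X/6-31G(d)//B3LYP-D3(BJ)/def2-SVP, in electronic energy in the gas phase, raises the barrier, counted from the separated molecules, by 2.1 kcal/mol.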